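Take nothing on trust, and start from the reactant end of the path, where two separate molecules stand and every bond is as drawn on the left: `C[C:3](C)=[N+:9]=[N-:4].CC(C)(C)C[C:2]#[CH:8]>>CC(C)(C)C[C:2]1=[CH:8][C:3](C)(C)[N:9]=[N:4]1`. As drawn, from left to right, this step is a 1,3-dipolar cycloaddition of a diazo compound to an alkyne.

Read the left side atom by atom. In the diazo compound, C3 carries two methyl groups and a double bond to N9, and N9 is joined by a double bond to N4, which ends the chain. N9 bears a formal positive charge and N4 a formal negative one. In the alkyne, a triple bond joins C2 and C8; C8 carries one hydrogen, and C2 carries a methylene group attached to a carbon with three methyl groups. Now the right side. C3, C8, C2, N4 and N9 close a ring of five atoms, C3 keeps both methyl groups, and C8 keeps its hydrogen. C2 and C8 are the two ends of the triple bond, C3 and N4 the two ends of the diazo chain, so each end finds one partner. Two bonds form, C3-C8 and N4-C2. As drawn, C3-N9 drops to a single bond, and C8-C2 drops to a double bond. That much the drawing guarantees. It says nothing about energies or distances, and a claim on those needs its terms stated.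

The terms come now: unless something else is named, barriers are counted from the complex of the two partners and given in electronic energy, in the gas phase, at B3LYP-D3(BJ)/def2-SVP. One more term: bond orders are Wiberg bond orders in the IAO basis.

The atoms to check are the two pairs that the drawing says must bond. How far apart do C3 and C8 stand, and N4 and C2? Once 25% of the stretch of the path in which the bonds change lies behind, the electronic energy at B3LYP-D3(BJ)/def2-SVP in the gas phase has come to 16.3 kcal/mol above the complex of the two partners; C3-C8 measures 2.28 Å (bond order 0.24), N4-C2 measures 2.43 Å (0.18).

Where does the transition state lie? The transition state lies at 29% of the stretch of the path in which the bonds change. And how far have C3-C8 and N4-C2 come there? At the transition state the two forming bonds stand, on average, at 25% of their change in bond order; under 40% counts as early and over 60% as late, so it is early; the per cent of the stretch measures something else, the place on the way. The path runs in one stage.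

What does that transition state cost? The calculation gives a barrier of 16.6 kcal/mol at B3LYP-D3(BJ)/def2-SVP in the gas phase, in electronic energy, above the complex of the two partners. Beside it stands a barrier of 17.8 kcal/mol at ωB97M-V/def2-TZVP//B3LYP-D3(BJ)/def2-SVP in the gas phase, in electronic energy, above the complex of the two partners.

A sceptic then returns to the same labels, past the transition state. What do C3-C8 and N4-C2 measure once the path has run on? Once 98% of the stretch of the path in which the bonds change lies behind, the electronic energy at B3LYP-D3(BJ)/def2-SVP in the gas phase has come to 34.7 kcal/mol below the complex of the two partners; C3-C8 measures 1.55 Å (bond order 0.98), N4-C2 measures 1.60 Å (0.95).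

The point at 98% of that stretch is not the path's end: its energy stands 12.1 kcal/mol above the minimum at the product end of the path. Computed for the step as drawn is a reaction energy of -46.8 kcal/mol at B3LYP-D3(BJ)/def2-SVP in the gas phase, in electronic energy, between the minima at the two ends of the path.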